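`CC(=O)N(C)[CH:2]=[CH2:1].FC(F)(F)[C:9](=[O:4])[O:6][OH:10]>>CC(=O)N(C)[C@@H:2]1[CH2:1][O:10]1.FC(F)(F)[C:9]([OH:4])=[O:6]`

`N#Cc1ccc([CH:2]=[CH2:1])cc1.FC(F)(F)[C:9](=[O:4])[O:6][OH:10]>>N#Cc1ccc([C@H:2]2[CH2:1][O:10]2)cc1.FC(F)(F)[C:9]([OH:4])=[O:6]`

As drawn, from left to right, either reaction is an epoxidation of an alkene by a peracid (the Prilezhaev reaction).

One thing changes between the two structures: the group on C2. In the acetyl(methyl)amino member, C2 carries the nitrogen of an amide, and that nitrogen also bears a methyl group and an acetyl group. In the 4-cyanophenyl member, C2 carries a benzene ring, with a cyano group on the ring carbon para to the point of attachment. C2 is one of the two alkene carbons, so the changed group sits directly on an atom that gains a bond. The other alkene carbon, C1, is a bare methylene end. The partner in both reactions is trifluoroperacetic acid: a trifluoromethyl group on the carbonyl carbon C9, which holds the carbonyl oxygen O4 and the peroxy chain running from O6 through O10 to H10. The bond changes are the same in both members. C1-O10 and C2-O10 form, closing a three-membered ring of C1, C2 and O10. O10-O6 breaks and O10-H10 breaks, and H10-O4 forms. C1-C2 drops to a single bond, O6-C9 rises to a double bond and C9-O4 drops to a single bond. The products are an epoxide that keeps the changed group on C2 and trifluoroacetic acid, with O6 as its carbonyl oxygen and O4 as its hydroxyl oxygen.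

Electronic energy and the gas phase hold for every barrier here; the energies at both levels rest on the geometries optimised at B3LYP-D3(BJ)/def2-SVP; two barriers that lie 1.0 kcal/mol or less apart count as too close to call; the two barriers have one kind of zero: the separated molecules.

The barriers at B3LYP-D3(BJ)/def2-SVP are 3.2 kcal/mol for the acetyl(methyl)amino member and 8.1 kcal/mol for the 4-cyanophenyl member; the gap is 4.9 kcal/mol, and the lower barrier is the acetyl(methyl)amino member's.

At B3LYP-D3(BJ)/def2-TZVP one finds a barrier of 4.1 kcal/mol for the acetyl(methyl)amino member and of 8.6 kcal/mol for the 4-cyanophenyl member; between the two lies a gap of 4.5 kcal/mol, the acetyl(methyl)amino member being the lower.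

With the change of level the acetyl(methyl)amino member's barrier moves by +0.9 kcal/mol and the 4-cyanophenyl member's by +0.5 kcal/mol; the 4-cyanophenyl member's barrier less the acetyl(methyl)amino member's makes a gap of +4.9 kcal/mol before the change and of +4.5 kcal/mol after, a move of 0.4 kcal/mol.

Over 551 counted pairs, made of 404 reactions of this class, the sizes of the moves have these medians: 1.8 kcal/mol for a barrier, 0.5 kcal/mol for a gap; for eight of ten gaps the move is 1.0 kcal/mol or less; the order that is called at B3LYP-D3(BJ)/def2-SVP, in 390 pairs, stands at B3LYP-D3(BJ)/def2-TZVP in 355, is turned round in none and is too close to call in 35; this pair is among those counted.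

When a further pair of the class is taken up, the gap at B3LYP-D3(BJ)/def2-SVP carries over to B3LYP-D3(BJ)/def2-TZVP as it is, within 1.0 kcal/mol in eight cases of ten; the barriers themselves move at least twice as far: 1.8 kcal/mol in the median against 0.5 kcal/mol; what is counted is how the change of level carries through a pair, not the error of either level.

This pair's gap moves by 0.4 kcal/mol, within the 1.0 kcal/mol that eight of ten keep; the acetyl(methyl)amino member has the lower barrier at B3LYP-D3(BJ)/def2-SVP and at B3LYP-D3(BJ)/def2-TZVP alike: the order holds.

How often such an estimate holds was counted on some computed cases of the class; for further cases it may hold less often.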